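Let's begin with what the forecaster had in front of it: the drawn structures, the bonds that change and the question asked. What it could not see was any number from the calculation: no energy, no length, no charge. You get the same starting view. Here is the step as drawn: `[CH:7]#[N+:2][CH2-:6].CN(C)C(=O)C[C:3]#[CH:9]>>CN(C)C(=O)C[C:3]1=[CH:9][CH:7]=[N:2][CH2:6]1`. The step drawn here, read from left to right, is a 1,3-dipolar cycloaddition of a nitrile ylide to an alkyne. Partner A is `[CH:7]#[N+:2][CH2-:6]`, which bears N2, C6 and C7, and partner B is `[CH:9]#[C:3]CC(=O)N(C)C`, which bears C3 and C9.

What can you read off the drawing? In partner A, N2 stands between C7 and C6. N2 carries a formal plus charge, C6 carries a formal minus charge, and a triple bond ties C7 to N2. In partner B, C3 and C9 are the two carbons of the triple bond. C9 is the terminal carbon, and C3 carries a methylene group that leads to the dimethylamide group. Which bonds must form? C7-C9 forms and C6-C3 forms. The product is drawn as a five-membered ring holding one nitrogen. In that drawing a double bond joins C3 and C9, and the triple bond between C7 and N2 has become a double bond.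

What did the forecaster make of all this? The forecaster reasoned that partner A was a very reactive, electron-rich dipole with its largest frontier coefficient on C6, but the choice of C6 is probably mistaken: in this nitrile ylide the highest filled orbital is generally held to be largest on C7. The forecaster judged that the methylene group insulated the amide group from the triple bond. It reasoned that partner B would be only mildly polarised. The forecaster reasoned that the filled orbital of partner A would donate into the empty orbital of partner B. Where should the main attack fall? On the forecaster's premise about the largest coefficient, C6 should attack C3, and C7 should trail toward C9. The forecaster expected a low barrier from so reactive a pairing. A low barrier should mean an early transition state with both forming bonds still long. The forecaster expected C6-C3 to be the shorter bond and C7-C9 the longer, since, on its premise about the coefficient, C6-C3 should carry the main orbital interaction.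

Now turn to the calculation, and take the energy to begin with. Unless something else is named, an energy here is an electronic energy at ωB97M-V/def2-TZVP on geometries from B3LYP-D3(BJ)/def2-SVP in the gas phase and a barrier is counted from the complex of the two partners. What does it cost the two partners to reach the saddle point, and what do they get back? The 10.3 kcal/mol of electronic energy to distort partner A, the 7.9 kcal/mol of electronic energy to distort partner B and the electronic interaction energy of -13.5 kcal/mol between them add up to the barrier of 4.7 kcal/mol in electronic energy above the separated molecules at B3LYP-D3(BJ)/def2-SVP in the gas phase. Which partner pays more for its distortion? The electronic distortion energy of partner A at B3LYP-D3(BJ)/def2-SVP in the gas phase, 10.3 kcal/mol, is larger than that of partner B, 7.9 kcal/mol. Now come to the climb from the complex itself. The calculation arrives at a 12.5 kcal/mol barrier above the complex of the two partners, in electronic energy at ωB97M-V/def2-TZVP//B3LYP-D3(BJ)/def2-SVP in the gas phase. The blind forecast of 6.0 kcal/mol for the barrier in electronic energy above the complex of the two partners at ωB97M-V/def2-TZVP//B3LYP-D3(BJ)/def2-SVP in the gas phase lies 6.5 kcal/mol under the calculated value. And what lies between the two ends of the path? The whole path spans a reaction energy of -91.3 kcal/mol between the minima at the two ends of the path, in electronic energy at ωB97M-V/def2-TZVP//B3LYP-D3(BJ)/def2-SVP in the gas phase.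

Let's go back to the saddle point and look at its geometry. Take the new bond to the terminal carbon: the optimised structure has C7-C9 measuring 2.42 Å at the transition state. The forecast of 2.55 Å for C7-C9 is 0.13 Å longer than the calculated value and counts as a hit. And the other new bond? The saddle point has C6-C3 measuring 2.46 Å. The forecast of 2.25 Å for C6-C3 is 0.21 Å shorter than the calculated value. How much ground remains for these two bonds to cover? The path ends with C7-C9 measuring 1.47 Å at the product end of the path and C6-C3 measuring 1.51 Å.

Lengths are one scale, and you now need two more. For those, note that bond orders are Wiberg bond orders in the IAO basis and charges are IAO charges, at B3LYP-D3(BJ)/def2-SVP. Does anything stop on the way between the two ends? The path has a single stage, and along the path C6-C3 and C7-C9 change together. How much charge has crossed between the partners at the saddle point? Partner A has given up 0.10 e of charge at the transition state, and partner B has taken up 0.10 e of charge at the transition state. What about the bonds that each partner brought along? The saddle point has a bond order of 2.62 for C9-C3 at the transition state and a bond order of 1.48 for N2-C6. And the two new bonds? There you find a bond order of 0.24 for C7-C9 and a bond order of 0.21 for C6-C3. How far is that on the way to the product? C7-C9 stands at 21% of its change in bond order, and C6-C3 stands at 20% of its change in bond order. At the transition state, C7-C9 and C6-C3 are about equally far along, with a synchronicity of 1.00 at the transition state. On average the two forming bonds stand at 21% of their change in bond order at the transition state. The blind forecast that the transition state would be early holds: the saddle point is early.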